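The forecaster's first thought went to the step as drawn, `c1ccc([N+:6](=[CH2:5])[O-:1])cc1.C[CH:8]=[CH2:7]>>C[C@H:8]1[O:1][N:6](c2ccccc2)[CH2:5][CH2:7]1`.

The step drawn here, read from left to right, is a 1,3-dipolar cycloaddition of a nitrone to an alkene.

Partner A is `[CH2:5]=[N+:6]([O-:1])c1ccccc1`, which bears O1, C5 and N6, and partner B is `[CH2:7]=[CH:8]C`, which bears C7 and C8. C5 and O1 are the two ends of partner A, with N6 between them and a phenyl group on N6. C7 is the terminal alkene carbon of partner B, and C8 carries the methyl group. C5-C7 forms and O1-C8 forms, so a five-membered ring closes through O1, N6, C5, C7 and C8.

How high should the barrier be? The forecaster reasoned that both partners were unactivated. It judged that no strong pairing of donor and acceptor would help them. The forecaster expected a real electronic barrier from that. It assumed that losing translational and rotational freedom between the complex and one tight transition state would add an entropic penalty on top. The barrier in free energy above the complex should therefore carry both contributions.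

How long should the forming bonds be at the saddle point? The forecaster mistook C5 for the more nucleophilic end of the dipole, which in a nitrone is the oxygen. It expected C5-C7 to be the shorter of the two forming distances. The forecaster thought C8 would carry developing positive character more easily. It expected O1-C8 to be the longer distance.

Where along the path should the saddle point sit? Both distances should still exceed bonding length there. The forecaster pictured a pyramidalized alkene and a bent dipole. It concluded that the transition state would be central.

Now the calculation, starting with the form of the path. The path runs in one stage. The saddle point has the exo shape, and the reacting atoms form a ring of five.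

How long are the forming bonds there? The optimised structure has C5-C7 at 2.20 Å at the transition state. The forecast of 2.20 Å for C5-C7 came out exactly right, which counts as a hit. For the bond at oxygen, the same structure has O1-C8 at 2.24 Å. The forecast of 2.32 Å for O1-C8 came out 0.08 Å too long, which counts as a hit. The finished ring carries C5-C7 at 1.54 Å at the product end of the path and O1-C8 at 1.45 Å.

How far have the bonds come at the saddle point? The bond orders are of Wiberg's kind, in the IAO basis and the charges are IAO charges, at B3LYP-D3(BJ)/def2-SVP. The calculation finds a C5-C7 bond order of 0.37 at the transition state and an O1-C8 bond order of 0.27. Among the bonds already present, the structure shows a C5-N6 bond order of 1.35, a C7-C8 bond order of 1.57 and an N6-O1 bond order of 1.22. C5-C7 has made 37% of its change in bond order, and O1-C8 has made 29% of its change in bond order. The two forming bonds have made 33% of their change in bond order on average. The blind forecast that the transition state would be central does not hold: the saddle point is early.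

How much charge has moved between the partners by then? Partner A has taken up 0.05 e of charge at the transition state, and partner B has given up 0.05 e of charge at the transition state.

Now the energies. Unless the sentence names something else, read every energy as free energy (harmonic, 1 M) at PBE0-D3(BJ)/def2-TZVP on geometries from B3LYP-D3(BJ)/def2-SVP in the gas phase and every barrier as measured from the complex of the two partners.

What does reaching the saddle point cost each partner? The electronic distortion energy of partner A at B3LYP-D3(BJ)/def2-SVP in the gas phase, 9.9 kcal/mol, is larger than that of partner B, 5.4 kcal/mol. Set against that cost stands an electronic interaction energy of -12.7 kcal/mol between the two distorted partners at the transition state at B3LYP-D3(BJ)/def2-SVP in the gas phase.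

What does the whole step release? The calculation has a reaction energy of -29.9 kcal/mol at PBE0-D3(BJ)/def2-TZVP//B3LYP-D3(BJ)/def2-SVP in the gas phase, in free energy (harmonic, 1 M), between the minima at the two ends of the path.

The remaining question is the barrier. Level after level on the same structures (the saddle point and the minima on both sides, from B3LYP-D3(BJ)/def2-SVP), the barrier in free energy (harmonic, 1 M) above the complex of the two partners in the gas phase reads 12.1 kcal/mol at B3LYP-D3(BJ)/def2-SVP, 13.2 kcal/mol at B3LYP/6-31G(d), 14.4 kcal/mol at B3LYP-D3(BJ)/def2-TZVP, 10.5 kcal/mol at PBE0-D3(BJ)/def2-SVP and 12.4 kcal/mol at PBE0-D3(BJ)/def2-TZVP. The blind forecast of 24.0 kcal/mol for the barrier in free energy (harmonic, 1 M) above the complex of the two partners at PBE0-D3(BJ)/def2-TZVP//B3LYP-D3(BJ)/def2-SVP in the gas phase came out 11.6 kcal/mol too high.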